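Faced with `C(O/N=C(\C(NC1CC1)=O)c1c(C(=O)Nc2ccc(cc2)F)c(sc1)N)[CH:2]=[CH2:9].c1cc(F)ccc1[C:5]#[N+:3][O-:4]>>c1(c(c(/C(C(NC2CC2)=O)=N/OC[C@@H:2]2[CH2:9][C:5](c3ccc(cc3)F)=[N:3][O:4]2)cs1)C(Nc1ccc(F)cc1)=O)N`, the forecaster thought the terminal alkene essentially unactivated. The reaction is a cycloaddition of a nitrile oxide to a terminal alkene. The forecaster was given the structures, the changing bonds, the method and the questions, but no number. The allylic oxygen was thought to act only as a weak inductive withdrawer, since a methylene group would separate it from the reacting carbons. The forecaster judged the electronic effect of the para-fluorophenyl group to be small as well. The forecaster reasoned that the main cost would be bending the nearly linear dipole and partly breaking the alkene pi bond.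

The starting point of the barrier was expected to matter too. The amide and amino hydrogens of the substrate might bind the dipole oxygen, and its aromatic rings might stack with the fluorophenyl ring. The forecaster expected some of that stabilization to be lost in the reactive alignment, which should raise the barrier slightly. The forecaster concluded that these costs would give a definite figure for the barrier.

For the geometry, the forecaster reasoned that a strongly exothermic step should have an early transition state, and that both forming bonds should stay long. C9-C5 was expected to be the shorter of the two because the dipole carbon and the terminal alkene carbon should be unhindered and overlap well. Attack of the oxygen on the more substituted C2 was expected to be less advanced, so C2-O4 should be the longer.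

In the drawn product, C9-C5 and C2-O4 are new bonds, C9-C2 becomes single, and C5-N3 goes from triple to double. The product holds a new five-membered ring.

Now the calculation. The neural network potential OrbMol v2 yielded energies and coordinates. The potential approximates ωB97M-V/def2-TZVPD. A small network taught on related steps at the potential's target DFT level corrected geometries and energies alike. Numbers mean gas-phase electronic energy, counted from the two partners' complex. The height of the step comes out as a barrier of 18.3 kcal/mol. The blind forecast of 16.0 kcal/mol for the barrier turned out 2.3 kcal/mol too low. For the overall step there is a reaction energy that comes to -45.6 kcal/mol, from one end of the path to the other. A single conformer and arrangement of the partners was followed, and a lower one is not ruled out.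

Next, the bonds themselves. In what comes now, GFN2-xTB supplied the Wiberg bond orders and the charges. The forming bonds appear as C9-C5 with a bond order of 0.26 at the saddle point and C2-O4 with a bond order of 0.18. The bonds inherited from the two reactants appear as C9-C2 with a bond order of 1.70, C5-N3 with a bond order of 2.06 and N3-O4 with a bond order of 1.38. Between the partners, the substrate has given up electron density at the transition state, and the fluorophenyl nitrile oxide has taken up electron density at the saddle point.

There remain the distances. The new carbon-carbon bond shows C9-C5 of length 1.51 Å at the path's product end and a C9-C5 distance of 2.18 Å in the transition structure. The forecast of 2.23 Å for C9-C5 turned out 0.05 Å too long. The new carbon-oxygen bond shows a C2-O4 distance of 1.44 Å at the product end of the path and a C2-O4 distance of 2.28 Å at the saddle point. The forecast of 2.40 Å for C2-O4 ended up 0.12 Å too long.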